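On seeing `C[C:1](=[CH2:4])[CH:6]1N[C:7]1(N)[CH2:5]N` beside `C[C:1]([CH3:4])=[CH:6]N/[C:7](N)=[CH:5]\N`, the forecaster thought of a hydrogen shift coupled to the opening of the three-membered ring. The drawn structures show what has to change. In the reactant H5 sits on C5, the carbon that also bears an amino group, and C5 is attached to the ring carbon C7. C7 and C6 are two members of a three-membered ring whose third member is a nitrogen atom. C6 in turn is attached to C1, which bears a methyl group and the methylene end C4. Between reactant and product C4-H5 forms, C5-H5 breaks and C7-C6 breaks. C7-C5 rises to a double bond, C1-C6 rises to a double bond, and C4-C1 drops to a single bond. The reacting atoms form a ring of six atoms at the saddle point, and the product side is one molecule.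

The forecaster reasoned that the ring bond would be weak from the beginning and that its cleavage should release energy. It reasoned that the amino group on C7 and the ring nitrogen would support the developing double bonds at the transition state. The forecaster judged the product to be the more stable side, so it expected a step that gives off much energy. The forecaster concluded that the transition state should lie on the reactant side. The hydrogen was expected to have left C5 only in part, and the new bond to C4 was expected to be long still. For the barrier, the forecaster expected a value below that of a comparable hydrogen shift lacking the small ring, though it thought that breaking a carbon-hydrogen bond would keep it from being small.

Now the geometry of the saddle point. The calculation gives lengths of 1.48 Å for C4-H5 and 1.46 Å for C5-H5 and 2.05 Å for C7-C6 at the transition state. On the two bonds to the hydrogen: C4-H5 at the transition state, 1.48 Å, and C5-H5, 1.46 Å, are about the same. For what comes next, bond orders are Wiberg bond orders in the IAO basis and charges are IAO charges, at B3LYP-D3(BJ)/def2-SVP on the data set's geometries. On the hydrogen's two bonds: C4-H5 has made 48% of its change in bond order at the transition state, and C5-H5 has made 52% of its change in bond order. On the ring bond: C7-C6 has made 73% of its change in bond order. The calculation also finds that C7-C6 is further along than C5-H5 at the transition state. Across these three bonds, the three forming and breaking bonds have made 58% of their change in bond order on average at the transition state. The migrating atom appears as H5 with a charge of 0.12 e, and the methylene carbon as C4 with a charge of -0.36 e.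

The remaining question is how high the saddle point stands. Here energies are given in electronic energy at B3LYP-D3/TZVP in the gas phase, unless something else is named, and a barrier is counted from the reactant as the data set optimised it on its own. The energies are the RGD1 data set's own, at B3LYP-D3/TZVP; the set assigned the saddle point to this reaction with a trained classifier and reports no path followed from it at a DFT level; bond orders and charges are ours, at B3LYP-D3(BJ)/def2-SVP on the data set's geometries. The calculation gives a 54.2 kcal/mol barrier in electronic energy at B3LYP-D3/TZVP in the gas phase (above the reactant as the data set optimised it on its own). For the two sides it gives a -19.2 kcal/mol reaction energy in electronic energy at B3LYP-D3/TZVP in the gas phase (between the molecules of the two sides, each as the data set optimised it on its own). The way back has a reverse barrier of 73.4 kcal/mol in electronic energy at B3LYP-D3/TZVP in the gas phase (above the product as the data set optimised it on its own).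

The verdicts can be taken item by item. On the forming bond: the blind forecast of 1.55 Å for C4-H5 at the transition state is 0.07 Å longer than the calculated value and counts as a hit. On the breaking bond to hydrogen: the forecast of 1.30 Å for C5-H5 is 0.16 Å shorter than the calculated value. On the place of the saddle point between the two sides: the blind forecast that the transition state would be early does not hold: the saddle point is central. On the height: the blind forecast of 27.0 kcal/mol for the barrier in electronic energy at B3LYP-D3/TZVP in the gas phase (above the reactant as the data set optimised it on its own) lies 27.2 kcal/mol under the calculated value.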